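What do the structures show before anything is computed? The step as drawn is `C/[CH:5]=[CH:6]/[CH:9]=[CH:2]/C.Fc1cc(F)cc([CH:8]=[O:1])c1>>C[C@H:5]1[CH:6]=[CH:9][C@@H:2](C)[O:1][C@H:8]1c1cc(F)cc(F)c1`. C5 and C2, the two ends of the diene chain, each carry a methyl group, and C6 and C9 lie between them. C8 is the aldehyde carbon: it is double-bonded to O1 and bears a phenyl ring with two fluorine atoms. What has to change? C5-C8 and C2-O1 form, closing a ring of six atoms. C6-C9 rises to a double bond, while C5-C6, C9-C2 and C8-O1 each drop to a single bond. The step drawn here, read from left to right, is a hetero-Diels-Alder reaction of a diene with a heterodienophile.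

How hard should that be? The forecaster reasoned that an aldehyde would make a poor partner for a diene with simple alkyl groups. The two fluorine atoms should help a little by making the carbonyl more electrophilic. The methyl groups would make the diene a better donor, but the forecaster thought they would also add a cost at both forming bonds. For the overall energy, the forecaster expected the new carbon-oxygen bond to be strong. The forecaster argued that lost conjugation and two adjacent new stereocentres would hold the energy release back.

What does a number refer to here? Energies are given in electronic energy at ωB97M-V/def2-TZVP//B3LYP-D3(BJ)/def2-SVP in the gas phase and a barrier is counted from the separated molecules, unless something else is named. So how high is the saddle point? The calculation gives a 20.5 kcal/mol barrier at ωB97M-V/def2-TZVP//B3LYP-D3(BJ)/def2-SVP in the gas phase, in electronic energy, above the separated molecules. The blind forecast of 30.0 kcal/mol for the barrier in electronic energy above the separated molecules at ωB97M-V/def2-TZVP//B3LYP-D3(BJ)/def2-SVP in the gas phase lies 9.5 kcal/mol over the calculated value.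

But which number deserves the name of barrier? The saddle point stays the same; what changes is the energy quoted for it. The first correction brings a 22.4 kcal/mol barrier at ωB97M-V/def2-TZVP//B3LYP-D3(BJ)/def2-SVP in the gas phase, in electronic energy with zero-point energy, above the separated molecules. Next comes a 21.5 kcal/mol barrier at ωB97M-V/def2-TZVP//B3LYP-D3(BJ)/def2-SVP in the gas phase, in enthalpy, above the separated molecules. Free energy then gives a 35.9 kcal/mol barrier at ωB97M-V/def2-TZVP//B3LYP-D3(BJ)/def2-SVP in the gas phase, in free energy (harmonic, 1 atm), above the separated molecules.

What about the soft vibrations? The treatment of low modes after Grimme gives each vibration an entropy between that of a harmonic oscillator and that of a free rotor, closer to the rotor the softer the vibration, while zero-point energy and enthalpy stay harmonic. That treatment brings a 36.8 kcal/mol barrier at ωB97M-V/def2-TZVP//B3LYP-D3(BJ)/def2-SVP in the gas phase, in free energy (low modes after Grimme, 1 atm), above the separated molecules. A change of standard state yields a 34.0 kcal/mol barrier at ωB97M-V/def2-TZVP//B3LYP-D3(BJ)/def2-SVP in the gas phase, in free energy (harmonic, 1 M), above the separated molecules. Both treatments at once arrive at a 34.9 kcal/mol barrier at ωB97M-V/def2-TZVP//B3LYP-D3(BJ)/def2-SVP in the gas phase, in free energy (low modes after Grimme, 1 M), above the separated molecules.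

Does the method of calculation matter as well? Level after level on the same structures (the saddle point and the minima on both sides, from B3LYP-D3(BJ)/def2-SVP), the barrier in electronic energy above the separated molecules in the gas phase reads 16.0 kcal/mol at B3LYP-D3(BJ)/def2-SVP, 20.6 kcal/mol at M06-2X/def2-TZVP, 18.8 kcal/mol at ωB97X-D/def2-SVP, 22.4 kcal/mol at ωB97X-D/def2-TZVP and 20.5 kcal/mol at ωB97M-V/def2-TZVP. How far does each stand from the method that made the geometry? Going from B3LYP-D3(BJ)/def2-SVP to ωB97X-D/def2-SVP//B3LYP-D3(BJ)/def2-SVP, in electronic energy in the gas phase, raises the barrier, counted from the separated molecules, by 2.8 kcal/mol. Going from B3LYP-D3(BJ)/def2-SVP to ωB97X-D/def2-TZVP//B3LYP-D3(BJ)/def2-SVP, in electronic energy in the gas phase, raises the barrier, counted from the separated molecules, by 6.4 kcal/mol. Going from B3LYP-D3(BJ)/def2-SVP to M06-2X/def2-TZVP//B3LYP-D3(BJ)/def2-SVP, in electronic energy in the gas phase, raises the barrier, counted from the separated molecules, by 4.6 kcal/mol.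

And where does the step lead? The path closes with a -17.4 kcal/mol reaction energy at ωB97M-V/def2-TZVP//B3LYP-D3(BJ)/def2-SVP in the gas phase, in electronic energy, between the minima at the two ends of the path. A second figure is a -12.2 kcal/mol reaction energy at B3LYP-D3(BJ)/def2-SVP in the gas phase, in electronic energy, between the minima at the two ends of the path. The step as a whole yields a -26.1 kcal/mol reaction energy at ωB97M-V/def2-TZVP//B3LYP-D3(BJ)/def2-SVP in the gas phase, in electronic energy, between the separate, relaxed molecules of the two sides. The blind forecast of -15.0 kcal/mol for the reaction energy in electronic energy between the separate, relaxed molecules of the two sides at ωB97M-V/def2-TZVP//B3LYP-D3(BJ)/def2-SVP in the gas phase lies 11.1 kcal/mol over the calculated value.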